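`COC(=O)O[C:5]1=[CH:1][CH2:6][O:4][C:2](=O)[CH2:9]1`

The bonds to track are C9-C2, C6-O4, C9-C5, C1-C6, O4-C2 and C5-C1, all six in `COC(=O)O[C:5]1=[CH:1][CH2:6][O:4][C:2](=O)[CH2:9]1>>COC(=O)O[C:5]([CH:1]=[CH2:6])=[CH2:9].O=[C:2]=[O:4]`. As drawn, from left to right, this step is a retro-hetero-Diels-Alder loss of carbon dioxide from a 3,6-dihydro-2-pyranone to a diene.

Reactant first, so I can redraw it cold: `COC(=O)O[C:5]1=[CH:1][CH2:6][O:4][C:2](=O)[CH2:9]1` is one six-membered ring, read round as C5, C1, C6, O4, C2, C9 and back to C5. C5 and C1 share the ring's carbon-carbon double bond. C1 carries one hydrogen. C6 is a methylene carbon between C1 and the ring oxygen O4. C2 is the carbonyl carbon of the ring ester, bonded to O4, to C9 and to a carbonyl oxygen outside the ring, which has no label. C9 is another methylene carbon, between C2 and C5. C5 carries no hydrogen; its substituent is the methyl carbonate group, attached through oxygen. Worth remembering: no bond of that group is on the list of changes, and no hydrogen changes its atom.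

Now the changes. Nothing new forms between separate atoms here; two ring bonds break and the rest is bond order. C2 and O4 are neighbours in the ring, and they leave as a pair: C9-C2 breaks on one side of the pair, C6-O4 breaks on the other. C2 keeps its carbonyl oxygen and O4-C2 rises to a double bond, so the departing piece is carbon dioxide, `O=C=O`.

The four carbons left behind make `[CH2:6]=[CH:1][C:5](=[CH2:9])OC(=O)OC`, an open chain with no ring. C9-C5 and C1-C6 each rise to a double bond, and C5-C1 drops to a single bond. C9 and C6 are now the two methylene ends of the diene, and the carbonate group stands on an inner carbon, C5.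

Both barriers count from the reactant at its lowest located minimum, at B3LYP-D3(BJ)/def2-SVP, with geometries and harmonic frequencies of that level, as an ideal gas at 298.15 K and 1 atm; in this class one molecule passes through the saddle point. A Gibbs free energy of activation adds to the electronic barrier the changes in zero-point energy, thermal enthalpy and, times minus the temperature, entropy. A correction of -1.9 kcal/mol leads from 38.1 kcal/mol in electronic energy to 36.2 kcal/mol in free energy. Four in five of 491 counted reactions of the class show a correction from -2.9 kcal/mol to -1.4 kcal/mol, median -2.2 kcal/mol; here it lies inside that range. Taking 2.2 kcal/mol off the electronic barrier of each of these reactions gave the one in free energy to within 0.8 kcal/mol in at least four cases in five: the margin to keep. Here: 38.1 kcal/mol less 2.2 kcal/mol leaves 35.9 kcal/mol, against 36.2 kcal/mol computed: 0.3 kcal/mol apart, inside the margin.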